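`O=[N:4][CH2:6][CH:1](O)[CH3:5]`

Student: What does a hydroxy group on C1 do to the barrier of this four-centre fragmentation, compared with plain hydrogen there?

Tutor: Begin with what the drawings show. The hydroxy member is `O=[N:4][CH2:6][CH:1](O)[CH3:5]`, the hydrogen member `O=[N:4][CH2:6][CH2:1][CH3:5]`. In both, the nitroso nitrogen N4 is bonded to C6, C6 to C1, and C1 carries the methyl carbon C5. On the product side, `O=[N:4][CH2:6][CH:1](O)[CH3:5]>>O[CH:1]=[CH2:6].O=[N:4][CH3:5]` for the hydroxy member, C5 sits on N4 and a two-carbon alkene stands apart from it. C5-N4 forms. C1-C5 breaks, and C6-N4 breaks. C1-C6 rises to a double bond. The four reacting atoms make a ring of four at the saddle point. The varied group sits directly on C1, an atom that gives up one bond as drawn, next to C6, and further from N4.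

From the structures alone, the forecaster reasoned that the methyl carbon would take its bonding electrons along toward nitrogen. It reasoned that C1 would be left partly cationic at the saddle point. An oxygen lone pair on that very carbon should donate into such a vacancy. The forecaster also thought that the oxygen-bearing alkene would help on the product side, and that the hydroxy proton might add a small stabilisation of its own. The forecaster therefore expected the hydroxy member to have the lower barrier, by a moderate margin.

A word on conventions comes before any number: energies are given in electronic energy at B3LYP-D3/TZVP in the gas phase, unless something else is named, and a barrier is counted from the reactant as the data set optimised it on its own. The energies are the RGD1 data set's own, at B3LYP-D3/TZVP; the set assigned each saddle point to its reaction with a trained classifier and reports no path followed from any of them at a DFT level; bond orders and charges are ours, at B3LYP-D3(BJ)/def2-SVP on the data set's geometries. As to which member comes out where, the blind forecast that the hydroxy member would have the lower barrier holds: the barrier in electronic energy at B3LYP-D3/TZVP in the gas phase (above the reactant as the data set optimised it on its own) for the hydrogen member, 67.5 kcal/mol, is higher than that for the hydroxy member, 62.2 kcal/mol. For the size of the gap between them, the blind forecast of 4.0 kcal/mol for the gap by which the hydroxy member would lie below the other, both barriers taken in electronic energy at B3LYP-D3/TZVP in the gas phase (above the reactant as the data set optimised it on its own), came out 1.3 kcal/mol too small, which counts as a hit. Stated from one member to the other, the barrier in electronic energy at B3LYP-D3/TZVP in the gas phase (above the reactant as the data set optimised it on its own) of the hydroxy member lies 5.3 kcal/mol below that of the hydrogen member.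

Now to the two saddle points, bond by bond. For what follows, bond orders are Wiberg bond orders in the IAO basis, at B3LYP-D3(BJ)/def2-SVP on the data set's geometries. The group sits on C1, and C1-C5 is the breaking bond at that atom. The optimised structure has 2.01 Å for C5-N4 and 2.28 Å for C1-C5 and 1.64 Å for C6-N4 at the transition state of the hydroxy member, and its partner has 2.03 Å for C5-N4 and 2.30 Å for C1-C5 and 1.72 Å for C6-N4 at the transition state of the hydrogen member. Set side by side, the two members are about the same in the C5-N4 distance, the C1-C5 distance and the mean share of their change in bond order that the three forming and breaking bonds have made, all at the transition state. In its overall position, the transition state is central in both members.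

The remaining bond is C6-N4, one atom away from the substituent. Within the hydroxy member, at the transition state of the hydroxy member, C6-N4 is less advanced than C1-C5, and at the transition state of the hydroxy member, C6-N4 is less advanced than C5-N4. Within the hydrogen member, at the transition state of the hydrogen member, C6-N4 is less advanced than C1-C5, and at the transition state of the hydrogen member, C6-N4 is less advanced than C5-N4. Between the members, C6-N4 at the transition state of the hydrogen member, 1.72 Å, is longer than that bond at the transition state of the hydroxy member, 1.64 Å. On how evenly the bonds change, the synchronicity at the transition state of the hydroxy member, 0.76, is smaller than that at the transition state of the hydrogen member, 0.82. On the product side, the reaction energy in electronic energy at B3LYP-D3/TZVP in the gas phase (between the molecules of the two sides, each as the data set optimised it on its own) for the hydroxy member, 21.1 kcal/mol, is lower than that for the hydrogen member, 24.9 kcal/mol.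

Which C6-N4 distance at the transition state goes with which barrier in this pair?

In this pair the lower barrier in electronic energy at B3LYP-D3/TZVP in the gas phase goes with the shorter C6-N4 distance at the transition state.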